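The question is how high the barrier of the step `C=[C:5]([CH:7]=O)/[C:8](O)=[CH:9]\C>>C=[C:5]=[C:8](O)[CH:9](C)[CH:7]=O` stands, how long the two carbon-carbon bonds at C7 are at its transition state, and where that transition state lies on the path.

On seeing these structures the forecaster thought of a formyl group moving along a three-carbon unit. It reasoned that the step would be a shift from one end of that unit to the other. In the reactant the aldehyde carbon C7 is bonded to C5. C5 also carries the methylene end and is joined to C8, and C8 bears the hydroxyl group and a double bond to C9, the carbon with the methyl group. In the product C7 is bonded to C9, and the methylene carbon, C5 and C8 make up an allene with the hydroxyl group still on C8. C5-C7 breaks and C7-C9 forms in the same step, while C8-C9 drops to a single bond and C8-C5 rises to a double bond.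

The forecaster pictured C7 bridging C5 and C9 in a single cyclic transition state. It argued that such a carbon shift should be costly. It reasoned that the migrating carbon would have to keep partial bonding to both ends while the pi system of the three-carbon unit reorganised. The forecaster judged that the allene product would give no thermodynamic help. The carbonyl group on C7 might accept some electron density in the bridging geometry, and the hydroxyl group on C8 might enrich the three-carbon unit. Both effects should lower the cost relative to a bare alkyl migration, and the forecaster concluded that they would offset only part of it. For the transition state the forecaster expected C7 to lie roughly equidistant from C5 and C9. Both partial bonds should be stretched beyond a normal single bond. The geometry should stay essentially symmetric, and the forecaster concluded that the transition state would be central.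

For the energies, barriers are counted from the minimum at the reactant end of the path; unless something else is named they are given in electronic energy, in the gas phase, at ωB97M-V/def2-TZVP//B3LYP-D3(BJ)/def2-SVP. Between reactant and product the calculation places a reaction energy of 13.1 kcal/mol in electronic energy between the minima at the two ends of the path at ωB97M-V/def2-TZVP//B3LYP-D3(BJ)/def2-SVP in the gas phase. To get from C5 to C9, C7 has to pass over a barrier in electronic energy above the minimum at the reactant end of the path at ωB97M-V/def2-TZVP//B3LYP-D3(BJ)/def2-SVP in the gas phase that comes to 63.1 kcal/mol. The blind forecast of 50.0 kcal/mol for the barrier in electronic energy above the minimum at the reactant end of the path at ωB97M-V/def2-TZVP//B3LYP-D3(BJ)/def2-SVP in the gas phase was 13.1 kcal/mol too low.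

Next come the partial bonds at C7. The breaking bond starts out with a C5-C7 distance of 1.50 Å at the reactant end of the path and reaches a C5-C7 distance of 1.80 Å at the transition state. The forecast of 2.12 Å for C5-C7 was 0.32 Å too long. On the forming side the path ends with a C7-C9 distance of 1.52 Å at the product end of the path, and the saddle point has a C7-C9 distance of 1.81 Å at the transition state. The forecast of 2.20 Å for C7-C9 was 0.39 Å too long. Side by side, C7-C9 at the transition state, 1.81 Å, and C5-C7, 1.80 Å, are about the same.

For the electronic picture, by bond order is meant the Wiberg bond order in the IAO basis, by charge the IAO charge, at B3LYP-D3(BJ)/def2-SVP. C7 carries 0.25 e on C7 at the reactant end of the path and then 0.21 e on C7 at the transition state. C5 carries -0.08 e on C5 at the reactant end of the path and then -0.12 e on C5 at the transition state. C9 carries -0.18 e on C9 at the reactant end of the path and then -0.19 e on C9 at the transition state. The two bonds at C7 show a C7-C9 bond order of 0.61 and a C5-C7 bond order of 0.60. Within the three-carbon unit the saddle point has a C8-C5 bond order of 1.21 and a C8-C9 bond order of 1.14.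

How far have the two bonds at C7 come? C7-C9 has covered 63% of the way to its product bond order, while C5-C7 has covered 41% of the way to its product bond order. C7-C9 is further along than C5-C7 at the transition state. On average the two forming and breaking bonds stand at 52% of their change in bond order at the transition state. Over the whole step, the path runs in one stage. As for where the saddle point lies on the path, the blind forecast that the transition state would be central holds: the transition state is central.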